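`O=[N+]([O-])c1cccc([N:6]=[N+:2]=[N-:9])c1.NC(=O)[CH:5]=[CH2:4]`

Which bonds have to be made and which broken among N6, N2, N9, C5 and C4? Read them from the reaction as drawn: `O=[N+]([O-])c1cccc([N:6]=[N+:2]=[N-:9])c1.NC(=O)[CH:5]=[CH2:4]>>NC(=O)[C@@H:5]1[N:6](c2cccc([N+](=O)[O-])c2)[N:2]=[N:9][CH2:4]1`. The step drawn here, read from left to right, is a 1,3-dipolar cycloaddition of an azide to an alkene.

On the left you have two molecules. What is the azide? It is a benzene ring carrying a nitro group and, meta to it, the chain N6, N2, N9, with N6 bonded to the ring. N2 bears a formal plus charge and N9 a formal minus charge. What is the alkene? It is acrylamide: C5 and C4 are joined by a double bond, C5 carries the primary amide group and one hydrogen, and C4 is a methylene end with two hydrogens. On the right you have one molecule, a triazoline, with a five-membered ring of N6, N2, N9, C4 and C5.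

Which bonds are new? N6-C5 forms, and N9-C4 forms. Which are gone? Every atom-to-atom link drawn on the left survives as a link, and what is lost is multiple bonding: C5-C4 drops to a single bond, and N6-N2 drops to a single bond. And the charges? N2 and N9 show no formal charge in the product, with a double bond drawn between them. Where do the groups stand? The primary amide group stands on C5, the ring carbon bonded to N6, while C4 is the ring methylene bonded to N9. C5 is drawn as a stereocentre with one configuration.

The geometries, the harmonic frequencies and the energies all come from one level, B3LYP-D3(BJ)/def2-SVP in the gas phase; a reaction energy here is the product side's energy less the reactant side's, taken between the separate, relaxed molecules of the two sides; throughout this class two molecules become one; each species counts as an ideal gas at 1 atm, 298.15 K. In electronic energy the reaction energy is -29.2 kcal/mol, in free energy -12.0 kcal/mol: this step's correction comes to +17.2 kcal/mol. +14.2 kcal/mol is the entropy term by itself: two freely moving molecules have become one, which trades translation and rotation for vibration; zero-point energy and thermal enthalpy make up the other +3.0 kcal/mol of the correction. Across all classes, over 22,021 computed steps in which two molecules become one (none larger than 28 non-hydrogen atoms), the middle one of the corrections is +18.1 kcal/mol; four in five stay between +16.1 kcal/mol and +19.7 kcal/mol; for a step whose class is not counted, that gives: electronic reaction energy plus 18.1 kcal/mol, margin 2.0 kcal/mol. That count is mostly of cycloadditions, though, and a whole class of any kind can lie outside its margin, often at about 15 kcal/mol. Set apart as this class, 636 counted steps show a median correction of +17.5 kcal/mol, with +16.6 kcal/mol to +18.5 kcal/mol for four in five; this step lies inside that range. With the class known, add 17.5 kcal/mol to a further step's electronic reaction energy to get the one in free energy, with a margin of 1.0 kcal/mol, as far as that range reaches from the median; both margins are on the correction between the two kinds of energy, neither on the level's own error. The coarser rule, worked on this step, gives -11.1 kcal/mol where the calculation has -12.0 kcal/mol: 0.9 kcal/mol apart, inside the coarser rule's margin of 2.0 kcal/mol. With the class's median instead, -29.2 kcal/mol plus 17.5 kcal/mol makes -11.7 kcal/mol, 0.3 kcal/mol away from the computed -12.0 kcal/mol, inside the class's margin of 1.0 kcal/mol; here the class's rule comes nearer.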